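`O=[c:6]1[o:4][c:3](-c2ccc(Br)o2)[n:7][s:9]1`

The bonds that have to break, C3-O4 and S9-C6, stand in the drawn reaction `O=[c:6]1[o:4][c:3](-c2ccc(Br)o2)[n:7][s:9]1>>O=[C:6]=[O:4].Brc1ccc([C:3]#[N+:7][S-:9])o1`. As drawn, from left to right, this step is a loss of carbon dioxide from a 1,3,4-oxathiazol-2-one to a nitrile sulfide. The reactant is one neutral molecule, a five-membered ring of three heteroatoms and two carbons, with a carbonyl oxygen outside the ring and a furan ring as its substituent. The ring runs from C6 through O4, C3, N7 and S9 back to C6. C6 is the carbonyl carbon, and C3 bears the furan ring, joined through a furan carbon next to the furan oxygen; the other carbon next to that oxygen bears a bromine atom. With C3-O4 and S9-C6 gone, the ring is open and the product side holds two molecules. One is carbon dioxide, built from C6, O4 and the carbonyl oxygen. C6-O4 rises to a double bond in it. The other is the nitrile sulfide, a chain of C3, N7 and S9 on the furan ring. C3-N7, a double bond in the ring, rises to a triple bond there. N7 carries a formal positive charge and S9, at the end of the chain, a formal negative charge. No new bond joins two atoms that were unbonded in the reactant. A single level serves throughout, B3LYP-D3(BJ)/def2-SVP in the gas phase, for geometries and harmonic frequencies too; throughout this class one molecule becomes two; a reaction energy here is the product side's energy less the reactant side's, taken between the separate, relaxed molecules of the two sides; free energies are for ideal gases at 298.15 K, each species at 1 atm. A correction of -14.0 kcal/mol leads from this step's reaction energy of 13.2 kcal/mol in electronic energy to -0.8 kcal/mol in free energy. The entropy term alone comes to -12.6 kcal/mol: two molecules move and turn freely where one did, and what was vibration is now free motion; beside the entropy term stands -1.4 kcal/mol of zero-point energy and thermal enthalpy. Whatever the class, over 8,144 computed steps in which one molecule becomes two, the largest with 24 non-hydrogen atoms, the corrections have their median at -15.1 kcal/mol; -17.1 kcal/mol to -13.3 kcal/mol holds four in five; so a step of no known class is estimated by its electronic reaction energy less 15.1 kcal/mol, with 2.0 kcal/mol as the margin. That margin comes from the steps counted, most of which lose a small molecule, and does not hold for every class: many steps that split a molecule take off about 18 kcal/mol. Among 261 counted steps of this class the median correction is -14.0 kcal/mol; -14.4 kcal/mol to -13.8 kcal/mol holds four in five; this step's own correction lies inside that range. Knowing the class sharpens the estimate: take 14.0 kcal/mol off the electronic reaction energy of a further step to reach the one in free energy, margin 0.4 kcal/mol, that range's farthest reach from its median; neither margin says how accurate a reaction energy is at this level: each measures the spread of the correction. On this step, by the count of molecules alone, 13.2 kcal/mol less 15.1 kcal/mol gives -1.9 kcal/mol, 1.1 kcal/mol from the computed -0.8 kcal/mol: inside the count's margin of 2.0 kcal/mol. The class's rule on this step: 13.2 kcal/mol less 14.0 kcal/mol gives -0.8 kcal/mol, which is the computed value to the tenth; here the class's rule comes nearer. On the same geometries ωB97M-V/def2-TZVP gives this step an electronic reaction energy of +22.0 kcal/mol. In free energy that makes +8.0 kcal/mol, so the sign there depends on the level.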